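`C[C:5](=O)[N:7](C)/[CH:8]=[N:4]/c1cccc(F)c1`

N7 bears an acetyl group and a methyl group, and N4 bears a phenyl ring with a fluorine atom meta to the point of attachment, in `C[C:5](=O)[N:7](C)/[CH:8]=[N:4]/c1cccc(F)c1>>C[C:5](=O)[N:4](c1cccc(F)c1)/[CH:8]=[N:7]/C`. As drawn, from left to right, this step is a 1,3-shift of an acyl group between the two nitrogens of an amidine.

What lies between the two nitrogens? One carbon, C8, which carries a hydrogen. In the reactant it is joined to N7 by a single bond and to N4 by a double bond.

What does the migrating group look like at its reacting atom? C5 is the carbonyl carbon of the acetyl group. It is bonded to its oxygen, to a methyl carbon and, in the reactant, to N7.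

Which bonds change? C5-N7 breaks and C5-N4 forms, as C5 passes from N7 to N4. N7-C8 rises to a double bond, and C8-N4 drops to a single bond.

What stands at the two nitrogens in the product? N4 is bonded to three carbons: C5, C8 and the ring carbon. N7 is bonded to two: C8 and the methyl carbon.

The barriers told here are electronic energies, all at B3LYP-D3(BJ)/def2-SVP; the structures are the gas-phase ones throughout, and a solvent model is laid on them in single-point calculations; every barrier is taken from the reactant at its lowest located minimum.

This step's barrier stands at 38.9 kcal/mol in the gas phase and at 38.1 kcal/mol in a conductor-like polarizable continuum model of acetonitrile; that makes a shift of -0.8 kcal/mol.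

With 86 steps of this class counted, the median of the shifts is -2.1 kcal/mol, and -3.8 kcal/mol to -0.8 kcal/mol is the span of eight in ten; this step is one of the counted; it lies at the upper edge of that span.

When a further step of the class is taken up, take 2.1 kcal/mol off the value in the gas phase, and the result estimates that step's barrier in the conductor-like model of acetonitrile, plus or minus 1.7 kcal/mol, the span's greatest distance from the median; what the margin covers is the shift's spread among the counted steps, not a model's error; at 1.7 kcal/mol the margin is over half of the median's 2.1 kcal/mol: the rule says which way the barrier shifts rather than how far.

On the present step 38.9 kcal/mol less 2.1 kcal/mol comes out at 36.8 kcal/mol, beside 38.1 kcal/mol computed in the conductor-like model of acetonitrile, a distance of 1.3 kcal/mol, inside the margin; the barrier in the gas phase, left as it is, lies 0.8 kcal/mol from the value computed in the conductor-like model of acetonitrile: nearer than the rule's estimate.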